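`C1CC[C:1]([N-:9][N+:2]#[C:4]C2CC2)=[C:7]([CH3:6])C1`

The bonds to account for are H6-C6, which breaks, and H6-C4, which forms, and we read them off the reaction as drawn: `C1CC[C:1]([N-:9][N+:2]#[C:4]C2CC2)=[C:7]([CH3:6])C1>>C1CC/[C:1](=[N:9]/[N:2]=[CH:4]/C2CC2)[C:7](=[CH2:6])C1`. The step drawn here, read from left to right, is a [1,6] shift of hydrogen from a methyl group, cis to the dipole on the far carbon of the vinyl group, to the nitrile carbon of an N-vinyl nitrile imine, giving an azine. This shift is one of two rival steps of this nitrile imine, and this calculation does not show it to beat the other, ring closure to a 4H-pyrazole.

Let us walk along the skeleton at the whiteboard. The reactant holds a six-membered carbocycle and a cyclopropyl group. C6 is the methyl carbon on C7, C7 is double-bonded to the ring carbon C1, C1 bears N9, N9 is joined to N2, and N2 is triple-bonded to C4, which carries the cyclopropyl group. H6 has to pass from C6 to C4, from one end of this chain to the other.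

The drawing also asks for changes along the chain. C6-C7 rises to a double bond, C7-C1 drops to a single bond, and C1-N9 rises to a double bond. N2-C4 is drawn triple on the left and double on the right.

So what do we ask? Does the path pass through an intermediate? How long are the two bonds to H6 at the saddle point, and how far has each come? Does H6 change its charge on the way? How high is the climb?

In the calculation, the path runs in one stage. We start from an H6-C6 distance of 1.11 Å at the reactant end of the path. The saddle point has 1.36 Å for H6-C4 and 1.36 Å for H6-C6 at the transition state, and the forming bond arrives at an H6-C4 distance of 1.10 Å at the product end of the path.

To talk about progress we fix our terms: charges are IAO charges and bond orders are Wiberg bond orders in the IAO basis, at B3LYP-D3(BJ)/def2-SVP. At the saddle point we find H6-C6 with a bond order of 0.48 at the transition state and H6-C4 with a bond order of 0.45. H6-C6 has covered 50% of the way to its product bond order, and H6-C4 has covered 48% of the way to its product bond order. H6-C6 and H6-C4 are about equally far along at the transition state. On average the two forming and breaking bonds stand at 49% of their change in bond order at the transition state, and this is a central transition state. Along the chain, the same structure has C6-C7 with a bond order of 1.28 at the transition state, C7-C1 with a bond order of 1.46 and C1-N9 with a bond order of 1.30.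

Now the hydrogen in transit. We set H6 with a charge of 0.13 e at the reactant end of the path beside H6 with a charge of 0.13 e at the transition state.

That leaves the energies, and we state our convention: energies are given in free energy (low modes after Grimme, 1 atm) at M06-2X/def2-TZVP//B3LYP-D3(BJ)/def2-SVP in the gas phase and a barrier is counted from the minimum at the reactant end of the path, unless something else is named. The calculation gives a 23.5 kcal/mol barrier above the minimum at the reactant end of the path, in free energy (low modes after Grimme, 1 atm) at M06-2X/def2-TZVP//B3LYP-D3(BJ)/def2-SVP in the gas phase. Where does the step end? The azine lies at a reaction energy of -20.2 kcal/mol between the minima at the two ends of the path, in free energy (low modes after Grimme, 1 atm) at M06-2X/def2-TZVP//B3LYP-D3(BJ)/def2-SVP in the gas phase.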